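`Br/[CH:8]=[CH:6]/[CH:2]=[CH2:7].NC(=O)[CH:4]=[CH2:1]`

Two reactions share one partner, `[CH2:7]=[CH:2]/[CH:6]=[CH:8]/Br`, whose chain runs from the methylene end C7 through C2 and C6 to C8, the carbon that bears the bromine. The second partner is an alkene with a methylene end C1 and a substituted carbon C4. In one reaction it is `[CH2:1]=[CH:4]C(N)=O`, with a carbamoyl group on C4; in the other it is `[CH2:1]=[CH:4]C(=O)OC`, with a methoxycarbonyl group on C4. Nothing else differs.

What does the change touch? C7-C1 forms and C8-C4 forms, closing a six-membered ring. C2-C6 rises to a double bond, while C7-C2 drops to a single bond, C6-C8 drops to a single bond and C1-C4 drops to a single bond. The varied group sits on C4, an atom that gains a bond, and its new neighbour C8 carries the bromine.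

Which member should have the lower barrier? The forecaster reasoned that each group would pull on the alkene through its carbonyl. It reasoned that the nitrogen of the carbamoyl group would donate heavily into that carbonyl. It reasoned that the oxygen of the methoxycarbonyl group would donate less effectively. The forecaster concluded that the methoxycarbonyl partner would be the more electron-poor and more reactive alkene. The forecaster expected the methoxycarbonyl member to have the lower barrier and the carbamoyl member to be the slower of the two. It also guessed a definite size for the gap between them.

Barriers are counted from the separated molecules; unless something else is named they are given in electronic energy, in the gas phase, at ωB97M-V/def2-TZVP//B3LYP-D3(BJ)/def2-SVP. The blind forecast that the methoxycarbonyl member would have the lower barrier does not hold: the barrier in electronic energy above the separated molecules at ωB97M-V/def2-TZVP//B3LYP-D3(BJ)/def2-SVP in the gas phase for the methoxycarbonyl member, 16.7 kcal/mol, is higher than that for the carbamoyl member, 15.5 kcal/mol. The blind forecast of 1.3 kcal/mol for the gap by which the methoxycarbonyl member would lie below the other, both barriers taken in electronic energy above the separated molecules at ωB97M-V/def2-TZVP//B3LYP-D3(BJ)/def2-SVP in the gas phase, came out 2.5 kcal/mol too large. As computed, the barrier in electronic energy above the separated molecules at ωB97M-V/def2-TZVP//B3LYP-D3(BJ)/def2-SVP in the gas phase of the carbamoyl member lies 1.2 kcal/mol below that of the methoxycarbonyl member.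

How far apart are the reacting atoms at the saddle point? The varied group stands on C4. The bond to ask about is C8-C4, and then C7-C1. The bond orders are of Wiberg's kind, in the IAO basis and the charges are IAO charges, at B3LYP-D3(BJ)/def2-SVP. Beginning with the carbamoyl member, C8-C4 at the transition state of the carbamoyl member, 2.45 Å, is longer than C7-C1, 2.09 Å. Turning to the other member, C8-C4 at the transition state of the methoxycarbonyl member, 2.48 Å, is longer than C7-C1, 2.07 Å. For these two bonds, C7-C1 is further along than C8-C4 at the transition state of the methoxycarbonyl member.

What of the remaining distance, the charges on the four reacting carbons and the place on the path? The two members are about the same in the C7-C1 distance, the charge on C7, the charge on C8, the charge on C1 and the charge on C4, all at the transition state. Along the path, the transition state is early in both members.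

Where does each reaction end? Both close a ring with the bromine on C8 beside the varied group on C4. The reaction energy in electronic energy between the separate, relaxed molecules of the two sides at ωB97M-V/def2-TZVP//B3LYP-D3(BJ)/def2-SVP in the gas phase for the methoxycarbonyl member, -48.5 kcal/mol, is higher than that for the carbamoyl member, -49.6 kcal/mol.

One last pair of barriers comes from the method that supplied the geometries. The carbamoyl member has a barrier for the carbamoyl member of 8.4 kcal/mol in electronic energy above the separated molecules at B3LYP-D3(BJ)/def2-SVP in the gas phase. The methoxycarbonyl member has a barrier for the methoxycarbonyl member of 9.4 kcal/mol in electronic energy above the separated molecules at B3LYP-D3(BJ)/def2-SVP in the gas phase.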